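`[H]/N=[C:4](\[N:3]=[C:2](\N)O)[CH:5]=C`

The bonds of this step change within a ring of four atoms at the saddle point, C2, N3, C4 and C5, in the rearrangement `[H]/N=[C:4](\[N:3]=[C:2](\N)O)[CH:5]=C>>C=[CH:5][C:2](N)(O)[N:3]=[C:4]=N`. The bonds that change in this step: a carbon-carbon bond forms, a carbon-carbon bond breaks, a carbon-nitrogen single bond becomes a double bond and a carbon-nitrogen double bond becomes a single bond; the members of its class, steps that start from one molecule, drawn from two public data sets and recomputed here, share this pattern. Membership goes by the changing bonds and by which of them share an atom, not by what else the molecule bears; the largest member has 10 non-hydrogen atoms. The reactant is an open chain. C4 bears three groups: a terminal nitrogen joined by a double bond and carrying one hydrogen, the vinyl group through its inner carbon C5, and N3 through a single bond. N3 carries no hydrogen and is joined to C2 by a double bond. C2 bears an amino group and a hydroxyl group besides N3, and C5 bears one hydrogen and a double bond to a methylene end. C2 and C5 share no bond in the reactant; three bonds link them, by way of N3 and C4. The vinyl group is bonded to C4 in the reactant and to C2 in the product: C2-C5 forms and C4-C5 breaks. C4-N3 rises to a double bond, and C2-N3 drops to a single bond. In the product C2 is a saturated carbon, with four single bonds to the vinyl group, the amino group, the hydroxyl group and N3, while C4 bears two double bonds, one to N3 and one to the terminal nitrogen, and no carbon. Measured from the minimum at the reactant end of the path, the two barriers share one level, B3LYP-D3(BJ)/def2-SVP, which also gave geometries and harmonic frequencies; the gas counts as ideal, 1 atm, 298.15 K; in this class one molecule passes through the saddle point. From electronic to Gibbs free energy a barrier adds three changes: zero-point energy, thermal enthalpy, and entropy times minus the temperature. This step's barrier is 82.1 kcal/mol in electronic energy and 79.0 kcal/mol in free energy: a correction of -3.1 kcal/mol. -2.2 kcal/mol is the median correction over 139 of the class's steps, and -4.0 kcal/mol to -0.6 kcal/mol holds four in five of them; the step told here lies inside that range. For a further step of the class: its electronic barrier less 2.2 kcal/mol, margin 1.8 kcal/mol: enough in at least four of five counted steps. Applied here the rule yields 79.9 kcal/mol, the calculation 79.0 kcal/mol; that leaves 0.9 kcal/mol, which is inside the margin.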